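`C[N+:5](C)([C@@H:2](c1ccc(Br)cc1)[CH:6]=[CH2:1])[O-:8]`

Make C1-O8 and break C2-N5: that is the job in `C[N+:5](C)([C@@H:2](c1ccc(Br)cc1)[CH:6]=[CH2:1])[O-:8]>>C[N:5](C)[O:8][CH2:1]/[CH:6]=[CH:2]/c1ccc(Br)cc1`. The step drawn here, read from left to right, is a [2,3]-Meisenheimer rearrangement of an allylic amine oxide. On the left is the amine oxide. N5 carries a formal positive charge and four substituents: two methyl groups, O8 and C2. O8 carries the formal negative charge and has no other partner. C2 is a stereocentre bearing one hydrogen, N5, a para-bromophenyl ring and a vinyl group, whose inner carbon is C6 and whose terminal methylene carbon is C1. On the right is a neutral hydroxylamine, with both formal charges gone. N5 has three substituents here: the two methyl groups and O8. O8 now links N5 to C1, and C1 is a methylene group attached to C6. C1-C6 drops to a single bond. C6-C2 rises to a double bond, and that double bond is drawn trans. C2 is now an alkene carbon carrying one hydrogen and the para-bromophenyl ring, and the drawing has no stereocentre left on the product side. The energies are electronic, in the gas phase; both levels are run on one set of geometries, from B3LYP-D3(BJ)/def2-SVP; a reaction energy is the difference between the reactant and the product, each at its lowest located minimum. At B3LYP-D3(BJ)/def2-SVP this step's reaction energy is -18.4 kcal/mol; at ωB97M-V/def2-TZVP it is -14.3 kcal/mol: a shift of +4.1 kcal/mol. In this class, with 91 steps counted, shifts run from +1.3 kcal/mol to +4.1 kcal/mol in eight cases of ten, with a median of +3.3 kcal/mol; among those counted, this step lies at the upper end of that span. For a further step of this class, the class's rule gives that step's reaction energy at ωB97M-V/def2-TZVP as the one at B3LYP-D3(BJ)/def2-SVP plus 3.3 kcal/mol, give or take 2.0 kcal/mol, that span's farthest reach from its median; that margin is on the change of level alone; 2.0 kcal/mol of margin on a median of 3.3 kcal/mol is more than half: what carries to a further step is the direction of the shift more than its size. This step by the rule: -18.4 kcal/mol plus 3.3 kcal/mol comes to -15.1 kcal/mol, where ωB97M-V/def2-TZVP gives -14.3 kcal/mol, a gap of 0.8 kcal/mol, inside the margin; the rule aside, 4.1 kcal/mol separates the value at B3LYP-D3(BJ)/def2-SVP from the value at ωB97M-V/def2-TZVP.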